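What could the forecaster see? The two drawn molecules, the product, the list of bonds that change, and the question. No energy, no length, no bond order. I start from the same place.

Partner A is `[O-:7][N+:4]#[C:6]C1CC1`, which bears N4, C6 and O7, and partner B is `[CH2:8]=[C:1](C)C`, which bears C1 and C8. Partner A is a linear chain of three atoms with a cyclopropyl ring hanging on C6. Partner B is an alkene with a bare methylene end, C8, and two methyl groups on C1. The product is `C[C:1]1(C)[CH2:8][C:6](C2CC2)=[N:4][O:7]1`. Two new bonds are needed. C6-C8 forms. O7-C1 forms. That closes a ring of five atoms in the drawn product.

Now the forecast. The forecaster reasoned that the carbon end of the three-atom chain would go to the unsubstituted methylene end. It reasoned that the alkene's donor orbital should have its largest lobe on C8, so the contact of C8 with C6 should be the main one. The carbon-carbon distance at the saddle point was therefore expected to be the tighter of the two. The carbon-oxygen distance was expected to be longer, since the forecaster thought that end less engaged. On the barrier, the forecaster assumed that the linear chain would need only a slight bend and that the two methyl groups would help the alkene. It also expected a weakly bound complex to lie a little below the free molecules. The forecaster reasoned that a ring closure releasing this much energy should reach its saddle point with both new bonds still long.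

On to the calculation, geometry to begin with. The path has a single stage. At the optimised saddle point I find C6-C8 measuring 2.21 Å at the transition state. The forecast of 2.20 Å for C6-C8 was 0.01 Å too short, which counts as a hit. The other contact comes next, with O7-C1 measuring 2.42 Å. On this second distance, the forecast of 2.50 Å for O7-C1 was 0.08 Å too long, which counts as a hit. For reference, the finished ring has C6-C8 measuring 1.51 Å at the product end of the path and O7-C1 measuring 1.47 Å.

How far have the bonds come? A word on definitions: the bond orders are of Wiberg's kind, in the IAO basis and the charges are IAO charges, at B3LYP-D3(BJ)/def2-SVP. The computed structure carries a C6-C8 bond order of 0.28 at the transition state and an O7-C1 bond order of 0.17. Counted as progress, the two forming bonds have made 24% of their change in bond order on average. Where the saddle point sits on the path is then settled: the blind forecast that the transition state would be early holds: the transition state is early.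

What does bending and stretching cost each partner? I need an energy convention here: unless something else is named, an energy here is an electronic energy at ωB97M-V/def2-TZVP on geometries from B3LYP-D3(BJ)/def2-SVP in the gas phase, and a barrier is counted from the complex of the two partners. In the calculation, the 17.5 kcal/mol of electronic energy to distort partner A, the 4.3 kcal/mol of electronic energy to distort partner B and the electronic interaction energy of -13.3 kcal/mol between them add up to the barrier of 8.5 kcal/mol in electronic energy above the separated molecules at B3LYP-D3(BJ)/def2-SVP in the gas phase.

The far end of the path lies at a -47.1 kcal/mol reaction energy in electronic energy between the minima at the two ends of the path at ωB97M-V/def2-TZVP//B3LYP-D3(BJ)/def2-SVP in the gas phase.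

That leaves the climb itself. From the complex I get a barrier in electronic energy above the complex of the two partners at ωB97M-V/def2-TZVP//B3LYP-D3(BJ)/def2-SVP in the gas phase that comes to 17.6 kcal/mol. The blind forecast of 12.0 kcal/mol for the barrier in electronic energy above the complex of the two partners at ωB97M-V/def2-TZVP//B3LYP-D3(BJ)/def2-SVP in the gas phase was 5.6 kcal/mol too low.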